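What do the drawn structures put around the reacting atoms? The reaction is `c1(c(c(c2c3nnc4ccc(OC[CH:5]=[CH2:3])[c:2]c4n3nc2n1)-c1c(Cl)cccc1)C#N)O>>n12c3[c:2]4[CH2:3][CH:5]COc4ccc3nnc2c2c(nc(c(c2-c2c(cccc2)Cl)C#N)O)n1`. C2 is a ring carbon that bears the radical. One ring neighbour of C2 carries the oxygen of the allyl ether, and the other is a fusion carbon bonded to a ring nitrogen. The allyl group holds the double bond C5-C3, with C3 as its terminal methylene. As drawn, the step is a six-membered ring closure by an aryl radical onto an allyl group. What must change? C3-C2 forms and C3-C5 becomes single. In the product C5 carries the radical.

From the structures alone, what might the step cost? The forecaster reasoned that an aryl sigma radical is very reactive. Gaining a carbon-carbon bond at the expense of a pi bond should release much energy. It expected the transition state to be early. The short tether should have to bend for C2 to reach C3, at some extra cost. Freezing the rotations of the allyl chain should cost some free energy too. The forecaster expected C3-C2 to remain long at the transition state and slightly compressed by the tether.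

Those are arguments, and a length has to be looked at. The saddle point shows C3-C2 at 2.33 Å at the saddle and C3-C5 at 1.35 Å at the transition state. The forecast of 2.31 Å for C3-C2 is 0.02 Å shorter than the calculated value. What do the same bonds measure on either side? The computation shows C3-C5 at 1.33 Å at the path's reactant end. Opposite it stand C3-C5 at 1.48 Å at the path's end and C3-C2 at 1.51 Å in the path's last minimum.

How high is the climb? For the energies, the zero is the path's first minimum, in gas-phase free energy (298 K, 1 atm, Grimme's treatment of low modes). The origin of both energies and geometries is a neural network potential named OrbMol v2. The climb comes out as a barrier of 4.2 kcal/mol. The blind guess of 8.5 kcal/mol for the barrier lies 4.3 kcal/mol over the calculated value. And where does the step finish? The balance for the step is a -37.2 kcal/mol reaction energy between the two end minima. The path was followed from one starting conformer. The potential was built to copy ωB97M-V/def2-TZVPD.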